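`CC(=O)/[CH:8]=[N+:5](/C)[O-:4].CC(C)O[CH:9]=[CH2:7]`

Five atoms close into a ring in this step: O4, N5, C8, C9 and C7. Check each of them against the drawing: `CC(=O)/[CH:8]=[N+:5](/C)[O-:4].CC(C)O[CH:9]=[CH2:7]>>CC(=O)[C@H:8]1[N:5](C)[O:4][CH2:7][C@H:9]1OC(C)C`. The step drawn here, read from left to right, is a 1,3-dipolar cycloaddition of a nitrone to an alkene.

Read the left side with care. In `CC(=O)/[CH:8]=[N+:5](/C)[O-:4]`, C8 is double-bonded to N5, and N5 carries a methyl group and O4; the formal charges are plus on N5 and minus on O4. C8 also bears an acetyl group. In `CC(C)O[CH:9]=[CH2:7]`, C9 bears the isopropoxy group and is double-bonded to C7, a methylene end. On the right side C8 is joined to C9 and O4 is joined to C7, and the ring holds N5 with its methyl group.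

Two bonds form, C8-C9 and O4-C7. C8-N5 drops to a single bond, and C9-C7 drops to a single bond. N5-O4 is drawn single on both sides. The transition state of the calculation is exo, and s-trans at the carbonyl group on C8. The path has a single stage.

Two conventions need stating. Energies are given in electronic energy at B3LYP-D3(BJ)/def2-SVP in the gas phase and a barrier is counted from the complex of the two partners, unless something else is named, and by bond order is meant the Wiberg bond order in the IAO basis.

Now to the atoms themselves. Near the start of the stretch in which the bonds change, how far apart are C8 and C9, and how far apart are O4 and C7? Once 2% of the stretch of the path in which the bonds change lies behind, the electronic energy at B3LYP-D3(BJ)/def2-SVP in the gas phase has come to 10.5 kcal/mol above the complex of the two partners; C8-C9 measures 2.75 Å (bond order 0.05), O4-C7 measures 2.51 Å (0.06).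

Where on the way does the transition state come? The transition state comes at 53% of the stretch of the path in which the bonds change.

And how far have the bond changes got at that point? Judged by how far the bond changes have come at the transition state, 45% on average (under 40% early, over 60% late), the transition state is central; the per cent of the stretch says where it lies on the way, which is another measure.

How high does that saddle point stand? The calculation finds a barrier of 25.3 kcal/mol in electronic energy above the complex of the two partners at B3LYP-D3(BJ)/def2-SVP in the gas phase. The same saddle point carries a barrier of 27.9 kcal/mol in electronic energy above the complex of the two partners at ωB97M-V/def2-TZVP//B3LYP-D3(BJ)/def2-SVP in the gas phase.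

Back to the atoms of the ring. C8 and C9 must end up bonded, and so must O4 and C7. What do C8-C9 and O4-C7 measure toward the close of the stretch? Once 96% of the stretch of the path in which the bonds change lies behind, the electronic energy at B3LYP-D3(BJ)/def2-SVP in the gas phase has come to 1.0 kcal/mol above the complex of the two partners; C8-C9 measures 1.77 Å (bond order 0.81), O4-C7 measures 1.50 Å (0.91).

The point at 96% of that stretch is not the path's end: its energy stands 8.5 kcal/mol above the minimum at the product end of the path. The step as drawn comes out with a -7.5 kcal/mol reaction energy in electronic energy between the minima at the two ends of the path at B3LYP-D3(BJ)/def2-SVP in the gas phase.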